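Start with the reacting atoms, as drawn in `CO[CH:8]=[C:4]=O.C[C:2](C)=[C:7]=O>>CO[C@@H:8]1[C:4](=O)[C:2](C)(C)[C:7]1=O`: the methoxy group sits on C8, and the pair of methyl groups sits on C2.

The step drawn here, read from left to right, is a [2+2] cycloaddition of two ketenes to a cyclobutane-1,3-dione.

Left of the arrow stand two separate molecules. One is methoxyketene, `CO[CH:8]=[C:4]=O`, with C8 as its substituted end and C4 as its central carbon, the one bearing the ketene oxygen. The other is dimethylketene, `C[C:2](C)=[C:7]=O`, with C2 as its substituted end and C7 as its central carbon. Right of the arrow stands one molecule, `CO[C@@H:8]1[C:4](=O)[C:2](C)(C)[C:7]1=O`. Its ring is four-membered, and its two ketone groups lie across the ring from each other. Two bonds form: C8-C7 is a new bond from the substituted end of methoxyketene to the central carbon of dimethylketene, and C4-C2 is a new bond from the central carbon of methoxyketene to the substituted end of dimethylketene. The carbon-carbon double bonds of the two ketenes are gone: C8-C4 drops to a single bond, and C2-C7 drops to a single bond. C8 carries a stereo mark in the product as drawn, but it is not a stereocentre: only the labels tell its ring neighbours C4 and C7 apart.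

The class is one in which two molecules become one; both reaction energies are taken between the separate, relaxed molecules of the two sides, the reactant side's energy being taken off the product side's; a single level serves throughout, B3LYP-D3(BJ)/def2-SVP in the gas phase, for geometries and harmonic frequencies too; free energies are for ideal gases at 298.15 K, each species at 1 atm. This step's reaction energy: -35.9 kcal/mol in electronic energy, -19.8 kcal/mol in free energy; the correction is +16.1 kcal/mol. +13.6 kcal/mol is the entropy term by itself: two freely moving molecules have become one, which trades translation and rotation for vibration; beside the entropy term stands +2.5 kcal/mol of zero-point energy and thermal enthalpy. Over 22,021 computed steps of every class in which two molecules become one (up to 28 non-hydrogen atoms), the median of the corrections is +18.1 kcal/mol and four in five fall between +16.1 kcal/mol and +19.7 kcal/mol; for a similar step of a class not counted here: add 18.1 kcal/mol to its electronic reaction energy; margin 2.0 kcal/mol. The margin is too narrow for some kinds of joining, though, whose correction is only about 15 kcal/mol. Narrowed to this class (52 counted steps) the median correction is +16.6 kcal/mol and four in five fall between +15.8 kcal/mol and +17.3 kcal/mol; this step's own correction lies inside that range. For a further step of the class: add 16.6 kcal/mol to its electronic reaction energy to obtain the one in free energy; margin 0.8 kcal/mol, as far as that range reaches from the median; neither margin says how accurate a reaction energy is at this level: each measures the spread of the correction. Here the rule by the count of molecules yields -17.8 kcal/mol and the calculation -19.8 kcal/mol: a gap of 2.0 kcal/mol, inside that rule's margin of 2.0 kcal/mol. With the class known, -35.9 kcal/mol plus 16.6 kcal/mol comes to -19.3 kcal/mol, which leaves 0.5 kcal/mol to the computed -19.8 kcal/mol, inside the class's margin of 0.8 kcal/mol; here the class's rule comes nearer.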